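Student: What happens in this step, `CO[Si:3]C.CC(C)[SiH3:7]>>CO[Si@H:3](C)[SiH2:7]C(C)C`, and how much does it cost?

Tutor: Start with the frontier orbitals of the two molecules. Partner A is `CO[Si:3]C`, which bears Si3, and partner B is `CC(C)[SiH3:7]`, which bears H7 and Si7. Partner A has the HOMO of partner A at -5.9 eV at B3LYP-D3(BJ)/def2-SVP and the LUMO of partner A at -1.6 eV at B3LYP-D3(BJ)/def2-SVP, and partner B has the HOMO of partner B at -7.9 eV at B3LYP-D3(BJ)/def2-SVP and the LUMO of partner B at 0.9 eV at B3LYP-D3(BJ)/def2-SVP. Two pairings are open, so which filled orbital faces which empty one across the narrower gap? The gap from the HOMO of partner B to the LUMO of partner A at B3LYP-D3(BJ)/def2-SVP, 6.3 eV, is smaller than the gap from the HOMO of partner A to the LUMO of partner B at B3LYP-D3(BJ)/def2-SVP, 6.8 eV.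

Now read the structures. Si3 carries a methoxy group and a methyl group and nothing else. Si7 carries an isopropyl group and three hydrogens, and H7 is one of those hydrogens. On the right of the arrow, Si3 is bonded to the methoxy oxygen, the methyl carbon, Si7 and the former H7, and Si7 keeps its isopropyl group and two hydrogens. The step drawn here, read from left to right, is an insertion of a silylene into the Si-H bond of a hydrosilane. Three bonds change: Si3-Si7 forms, Si3-H7 forms and Si7-H7 breaks.

Several questions are open. Does an intermediate lie on the way? How long are the three bonds at the top? Where does H7 stand between the two silicon atoms?

In the calculation, the path has a single stage. The saddle point shows lengths of 2.42 Å for Si3-Si7 and 1.76 Å for Si3-H7 and 1.70 Å for Si7-H7 at the transition state. Which silicon holds H7 at a shorter distance? Si3-H7 at the transition state, 1.76 Å, is longer than Si7-H7, 1.70 Å. The ends of the path give the yardstick: an Si7-H7 distance of 1.50 Å at the reactant end of the path, then an Si3-H7 distance of 1.50 Å at the product end of the path and an Si3-Si7 distance of 2.36 Å. What motion carries the system over the top? The saddle point has a single imaginary frequency of 317i cm-1, and of the stretching of the three forming and breaking bonds in the imaginary mode, Si7-H7 makes up 53%.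

How far has each bond come? For this we need a measure: the charges are IAO charges and the bond orders are of Wiberg's kind, in the IAO basis, at B3LYP-D3(BJ)/def2-SVP. The saddle point has a bond order of 0.66 for Si3-Si7 at the transition state, a bond order of 0.50 for Si3-H7 and a bond order of 0.41 for Si7-H7. Si3-Si7 has covered 71% of the way to its product bond order, while Si3-H7 has covered 54% of the way to its product bond order. At the transition state, Si3-Si7 is further along than Si7-H7. Where does that place the top of the path? On average the three forming and breaking bonds stand at 60% of their change in bond order at the transition state, and the saddle point is late.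

Back to the orbitals: has either partner given electrons to the other by this point? The saddle point carries a net charge of 0.01 e on partner A at the transition state and a net charge of -0.01 e on partner B at the transition state.

That leaves your question of cost. The level is ωB97M-V/def2-TZVP//B3LYP-D3(BJ)/def2-SVP in the gas phase, the energies are given in electronic energy and a barrier is counted from the separated molecules, unless something else is named. The calculation gives a barrier that comes to 8.7 kcal/mol above the separated molecules, in electronic energy at ωB97M-V/def2-TZVP//B3LYP-D3(BJ)/def2-SVP in the gas phase. The step ends with a reaction energy of -38.3 kcal/mol between the separate, relaxed molecules of the two sides, in electronic energy at ωB97M-V/def2-TZVP//B3LYP-D3(BJ)/def2-SVP in the gas phase.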